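`CC(C)(c1cccc(Cl)c1)[C:5]#[CH:8].C[S:7][OH:1]>>CC(C)(c1cccc(Cl)c1)/[CH:5]=[CH:8]/[S@:7](C)=[O:1]`

`CC(C)C(C)(C)[C:5]#[CH:8].C[S:7][OH:1]>>CC(C)C(C)(C)/[CH:5]=[CH:8]/[S@@:7](C)=[O:1]`

As drawn, from left to right, either reaction is a syn addition of a sulfenic acid to an alkyne over five centres, giving the vinyl sulfoxide.

One group separates the two structures: the 3-chlorophenyl member has a 3-chlorophenyl ring where the isopropyl member has an isopropyl group. Everything else in the drawings is shared. Each alkyne is a terminal one. C8 is the end carbon and bears its own hydrogen, and C5 is the inner alkyne carbon, bonded to a quaternary carbon. That quaternary carbon bears two methyl groups and the changed group. The changed group therefore stands on no reacting atom: it sits on the carbon next to C5. In the 3-chlorophenyl member it is a benzene ring with its chlorine meta to the point of attachment. In the isopropyl member it is a carbon bearing one hydrogen and two methyl groups.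

The partner in both is methanesulfenic acid, with a methyl group on S7, S7 bonded to O1, and O1 bonded to H1. O1-H1 breaks, C5-H1 forms and C8-S7 forms. C5-C8, drawn triple in the alkyne, is drawn double in the product. S7 keeps its methyl group and its oxygen, and the oxygen is drawn doubly bonded to sulfur in the product. Each product is a vinyl sulfoxide with the sulfur on C8, and its double bond is drawn trans.

For either member a barrier is the height above the separated molecules; no lower barrier is named where the two lie within 1.0 kcal/mol; all barriers here come from one level, B3LYP-D3(BJ)/def2-SVP, in the gas phase; both kinds of energy rest on the geometries computed at B3LYP-D3(BJ)/def2-SVP, and the harmonic frequencies are computed there too; a zero-point-corrected energy holds the electronic energy and the zero-point energy of the harmonic vibrations. The 3-chlorophenyl member comes to a barrier of 8.5 kcal/mol in electronic energy, the isopropyl member to one of 10.0 kcal/mol; between the two lies a gap of 1.5 kcal/mol, the 3-chlorophenyl member being the lower. In the zero-point-corrected energy, the 3-chlorophenyl member has a barrier of 7.2 kcal/mol and the isopropyl member one of 8.4 kcal/mol, a gap of 1.2 kcal/mol with the 3-chlorophenyl member as the lower. Going from electronic energy to the zero-point-corrected energy, the barrier of the 3-chlorophenyl member moves by -1.3 kcal/mol, that of the isopropyl member by -1.6 kcal/mol; the gap, the isopropyl member's barrier less the 3-chlorophenyl member's, goes from +1.5 kcal/mol to +1.2 kcal/mol: a move of 0.3 kcal/mol. For the 208 pairs counted in this class, which 166 reactions make up, 1.3 kcal/mol is the median size of a barrier's move and 0.2 kcal/mol that of a gap's; eight of ten gaps move by 0.4 kcal/mol or less; among the 96 pairs with a called gap in electronic energy the order is the same in the zero-point-corrected energy for 91, the other way round for none and too close to call for 5; this pair is one of those counted. Where a further pair of the class comes in, the gap in electronic energy stands for the gap in the zero-point-corrected energy, give or take 0.4 kcal/mol in eight cases of ten; against a gap's 0.2 kcal/mol, a barrier's own median move is 1.3 kcal/mol: twice as much or more; these numbers are on the change of the kind of energy alone, not on how true the harmonic treatment is. This pair's own move of the gap, 0.3 kcal/mol, lies within the 0.4 kcal/mol of eight in ten; and the order stands: the lower barrier is the 3-chlorophenyl member's in electronic energy and in the zero-point-corrected energy.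

How often such an estimate holds was counted on some computed cases of the class; for further cases it may hold less often.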